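Which bonds break and which gain in order in `C[c:6]1[n:1][n:2](-c2cccc(Cl)c2)[c:9](=O)[o:7]1>>C[C:6]#[N+:1][N-:2]c1cccc(Cl)c1.O=[C:9]=[O:7]`, and what barrier does this step carry?

As drawn, from left to right, this step is a loss of carbon dioxide from a 1,3,4-oxadiazol-2(3H)-one to a nitrile imine.

The bonds that have to break are C6-O7 and N2-C9, and each of them is a bond of the ring. The bonds that gain in order are C6-N1 and C9-O7. No bond forms between two atoms that are unbonded in the reactant.

The reactant `C[c:6]1[n:1][n:2](-c2cccc(Cl)c2)[c:9](=O)[o:7]1` is a five-membered ring. Going round it, the atoms are C6, N1, N2, C9 and O7, and O7 closes the ring back onto C6. C6 bears a methyl group and is double-bonded to N1 as drawn. N1 bears no substituent. N2 bears a chlorophenyl group, with the chlorine meta to the ring carbon attached to N2. C9 bears an exocyclic carbonyl oxygen, and its other two bonds run to N2 and O7. O7 is the ring oxygen, bonded to C6 and C9, and it carries no substituent.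

Breaking C6-O7 and N2-C9 cuts the ring in two places, and one molecule gives two. C9, O7 and the carbonyl oxygen make up carbon dioxide, `O=[C:9]=[O:7]`: C9-O7 rises to a double bond, and C9 now bears two double bonds to oxygen and nothing else. C6, N1 and N2 make up the open chain of `C[C:6]#[N+:1][N-:2]c1cccc(Cl)c1`: C6-N1 rises to a triple bond, N1 carries a formal positive charge, and N2 carries a formal negative charge and keeps the chlorophenyl group, while the methyl group stays on C6.

B3LYP-D3(BJ)/def2-SVP for energies, geometries and harmonic frequencies alike, an ideal gas at 298.15 K and 1 atm; in this class one molecule passes through the saddle point, and barriers count from the reactant at its lowest located minimum. A Gibbs free energy of activation adds to the electronic barrier the changes in zero-point energy, thermal enthalpy and, times minus the temperature, entropy. In electronic energy 53.8 kcal/mol, in free energy 48.1 kcal/mol: this reaction's correction comes to -5.7 kcal/mol. One molecule keeps its translation and nearly all its rotation: the entropy term alone comes to -3.0 kcal/mol. 83 reactions counted for the class: a median correction of -5.0 kcal/mol, four in five between -5.7 kcal/mol and -4.2 kcal/mol; here it lies at the lower end of that range. Among these reactions a correction of -5.0 kcal/mol brought the electronic barrier to the one in free energy, within a margin of 0.8 kcal/mol, in at least four cases in five. What the median correction gives here, 48.8 kcal/mol, misses the computed 48.1 kcal/mol by 0.7 kcal/mol: inside the margin.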